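Read the groups on the reacting atoms straight off the drawing: `COC(=O)c1ccc([C@@H](C)[CH:1]=[O+:8][BH3-:4])cc1>>COC(=O)c1ccc([C@@H](C)[CH2:1][O:8][BH2:4])cc1`. The step drawn here, read from left to right, is a hydride shift from boron to carbon in the Lewis adduct of a borane and a carbonyl compound.

What sits on C1 in `[BH3-:4][O+:8]=[CH:1][C@H](C)c1ccc(C(=O)OC)cc1`? One hydrogen, a double bond to O8, and a neighbouring carbon that bears a methyl group, a hydrogen and a benzene ring. That neighbouring carbon is a stereocentre, and it carries no label because none of its bonds is among those that change. What does the ring carry? It is six-membered, with two substituents in para positions: the side chain that ends in C1, and a methyl ester group, whose carbonyl carbon is bonded directly to the ring. The ester group stands apart from the named atoms and is drawn the same on both sides. Now O8: it is bonded to C1 and to B4, and it carries a formal positive charge. And B4? It bears three hydrogens, one of them H4, and a formal negative charge. The two formal charges sit on neighbouring atoms, so the molecule as a whole is neutral.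

Which bonds change? B4-H4 breaks, H4-C1 forms, and C1-O8 drops to a single bond. B4 and C1 are both bonded to O8, so H4 passes between two atoms that share a neighbour. What is new in `[BH2:4][O:8][CH2:1][C@H](C)c1ccc(C(=O)OC)cc1`? C1 is now a methylene carbon bearing the former H4 as its second hydrogen, B4 bears two hydrogens, and both formal charges are gone.

Gas phase, electronic energies, barriers from the reactant at its lowest located minimum; the geometries come from B3LYP-D3(BJ)/def2-SVP. At B3LYP-D3(BJ)/def2-SVP this step's barrier is 16.5 kcal/mol, at ωB97M-V/def2-TZVP 14.9 kcal/mol: a move by -1.6 kcal/mol. In its class, 30 steps computed alike, the same change comes to -1.6 kcal/mol in the median and to between -2.8 kcal/mol and -0.9 kcal/mol in eight of ten: this step lies inside that span. The barrier at B3LYP-D3(BJ)/def2-SVP with the class's median added came within 1.2 kcal/mol of the barrier at ωB97M-V/def2-TZVP in eight of ten or more of these steps: allow for as much on a next step of the class. Tried on this step: 14.9 kcal/mol expected, 14.9 kcal/mol found at ωB97M-V/def2-TZVP: off by 0.0 kcal/mol, inside the allowance.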